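The case under discussion is the step `CNC(=O)[C:8](/[CH:5]=[CH:3]/COC[CH:9]=[CH2:7])=[CH2:1]>>CNC(=O)[C:8]1=[CH:5][C@@H:3]2COC[C@@H:9]2[CH2:7][CH2:1]1`. Read as drawn, the reactant carries the methylamide group on C8, an inner carbon of a chain of four: C1 is a methylene end double-bonded to C8, C8 is single-bonded to C5, and C5 is double-bonded to C3. C5 bears only hydrogen. C3, at the far end of that chain, carries a tether of methylene, oxygen and methylene, and this tether ends at C9. C9 is double-bonded to C7, a second methylene end. Two bonds must form: C3-C9 closes and C1-C7 is a new bond. In the same step C5-C8 rises to a double bond, while C3-C5, C8-C1 and C9-C7 each drop to a single bond. In the product, a six-membered ring of carbon atoms shares one bond with a five-membered ring that holds the oxygen atom. The step drawn here, read from left to right, is an intramolecular Diels-Alder reaction.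

At the saddle point the ring fusion is cis. This saddle point and the minima on both sides were optimised at B3LYP-D3(BJ)/def2-SVP, and each other level discussed here is a single point on those geometries. What barrier does each level assign to the step, and how far apart are those numbers? The comparison concerns this one saddle point alone, and it passes no judgement among the levels. The level is B3LYP-D3(BJ)/def2-SVP in the gas phase, the energies are given in electronic energy and a barrier is counted from the reactant at its lowest located minimum, unless something else is named.

Take first the two levels whose names begin as the geometry's own does. For the first of them, with B3LYP-D3(BJ)/def2-SVP as the reference, B3LYP/6-31G(d)//B3LYP-D3(BJ)/def2-SVP gives a barrier, counted from the reactant at its lowest located minimum, that is 4.9 kcal/mol higher, in electronic energy in the gas phase. For the second, with B3LYP-D3(BJ)/def2-SVP as the reference, B3LYP-D3(BJ)/def2-TZVP//B3LYP-D3(BJ)/def2-SVP gives a barrier, counted from the reactant at its lowest located minimum, that is 1.5 kcal/mol higher, in electronic energy in the gas phase. Next stands another functional on the basis set of the geometry's own level. Here, with B3LYP-D3(BJ)/def2-SVP as the reference, PBE0-D3(BJ)/def2-SVP//B3LYP-D3(BJ)/def2-SVP gives a barrier, counted from the reactant at its lowest located minimum, that is 2.1 kcal/mol lower, in electronic energy in the gas phase. The remaining two levels differ from the geometry's own in functional and in basis set alike. For the first of this pair, with B3LYP-D3(BJ)/def2-SVP as the reference, ωB97M-V/def2-TZVP//B3LYP-D3(BJ)/def2-SVP gives a barrier, counted from the reactant at its lowest located minimum, that is 4.3 kcal/mol higher, in electronic energy in the gas phase. For the second, with B3LYP-D3(BJ)/def2-SVP as the reference, ωB97X-D/6-311+G(d,p)//B3LYP-D3(BJ)/def2-SVP gives a barrier, counted from the reactant at its lowest located minimum, that is 4.4 kcal/mol higher, in electronic energy in the gas phase.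

Those are the differences; how high are the barriers themselves? Beginning with the reference and keeping the same sequence, on the geometries optimised at B3LYP-D3(BJ)/def2-SVP, the saddle point's and those of the minima on both sides, the barrier in electronic energy above the reactant at its lowest located minimum in the gas phase comes to 17.1 kcal/mol at B3LYP-D3(BJ)/def2-SVP, 22.0 kcal/mol at B3LYP/6-31G(d), 18.6 kcal/mol at B3LYP-D3(BJ)/def2-TZVP, 15.0 kcal/mol at PBE0-D3(BJ)/def2-SVP, 21.4 kcal/mol at ωB97M-V/def2-TZVP and 21.5 kcal/mol at ωB97X-D/6-311+G(d,p).

What separates the two ends of the step? The calculation gives a reaction energy of -40.0 kcal/mol at B3LYP-D3(BJ)/def2-SVP in the gas phase, in electronic energy, between the reactant and the product, each at its lowest located minimum. Next come a reaction energy of -36.7 kcal/mol at B3LYP/6-31G(d)//B3LYP-D3(BJ)/def2-SVP in the gas phase, in electronic energy, between the reactant and the product, each at its lowest located minimum and a reaction energy of -34.7 kcal/mol at B3LYP-D3(BJ)/def2-TZVP//B3LYP-D3(BJ)/def2-SVP in the gas phase, in electronic energy, between the reactant and the product, each at its lowest located minimum. The sequence continues with a reaction energy of -50.8 kcal/mol at PBE0-D3(BJ)/def2-SVP//B3LYP-D3(BJ)/def2-SVP in the gas phase, in electronic energy, between the reactant and the product, each at its lowest located minimum. It closes with a reaction energy of -43.1 kcal/mol at ωB97M-V/def2-TZVP//B3LYP-D3(BJ)/def2-SVP in the gas phase, in electronic energy, between the reactant and the product, each at its lowest located minimum and a reaction energy of -44.4 kcal/mol at ωB97X-D/6-311+G(d,p)//B3LYP-D3(BJ)/def2-SVP in the gas phase, in electronic energy, between the reactant and the product, each at its lowest located minimum.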